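A methyl group and an amino group sit on the carbonyl carbon on the left of `C[C:7](N)=[O:3].[H]/N=[CH:9]/[NH:2]O>>[H]/N=[CH:9]/[O:3][C:7](C)(N)[NH:2]O`, and a hydroxyl group sits on the nitrogen next to the other reacting carbon. One molecule is acetamide, `C[C:7](N)=[O:3]`. Its C7 carries the methyl group, the amino group and a double bond to O3. The other, `[H]/N=[CH:9]/[NH:2]O`, is a formamidine with a hydroxyl group on one nitrogen. Its C9 carries one hydrogen, a double bond to an imine nitrogen that has a hydrogen of its own, and a single bond to N2. N2 carries one hydrogen and the hydroxyl group. Steps of two public data sets, computed anew, with the same pattern of forming, breaking and order-changing bonds between the same elements make up its class.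

Two bonds form and one breaks. C7-N2 forms, so the nitrogen with the hydroxyl group becomes attached to the acetamide carbon. O3-C9 forms, so the carbonyl oxygen becomes attached to the formamidine carbon. N2-C9 breaks, so that nitrogen leaves the carbon it started on. C7-O3 drops to a single bond. At the saddle point the reacting atoms form a ring of four atoms: C7, O3, C9 and N2. No hydrogen changes place as drawn, and the double bond from C9 to the imine nitrogen stands on both sides of the arrow. The two molecules end up as one, `[H]/N=[CH:9]/[O:3][C:7](C)(N)[NH:2]O`, in which O3 bridges C7 and C9. C7 now bears four singly bonded groups: the methyl group, the amino group, O3 and N2. C9 bears its hydrogen, its imine nitrogen and O3.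

On geometries from B3LYP-D3(BJ)/def2-SVP throughout: electronic energies in the gas phase, with barriers from the separated molecules. This step's barrier reads 52.9 kcal/mol at M06-2X/def2-TZVP and 52.9 kcal/mol at ωB97M-V/def2-TZVP, a move by 0.0 kcal/mol. For that change the class's median is -1.0 kcal/mol over 121 steps computed alike; eight of ten lie between -2.4 kcal/mol and -0.1 kcal/mol; this step lies over the upper end of that span. The barrier at M06-2X/def2-TZVP with the class's median added came within 1.4 kcal/mol of the barrier at ωB97M-V/def2-TZVP in eight of ten or more of these steps: allow for as much on a next step of the class. For this step the sum is 51.9 kcal/mol and the barrier at ωB97M-V/def2-TZVP 52.9 kcal/mol: 1.0 kcal/mol apart, within the allowance; the allowance is the longer of the span's two sides, so a step beyond the span's nearer end can still lie within the allowance; with nothing added the two barriers lie 0.0 kcal/mol apart; this step is itself among the 121 steps counted.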